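Let us put the whole step on the board: `COC(=O)[CH:1]=[N+:7]=[N-:8].CCCC[C:3]#[CH:5]>>CCCC[C:3]1=[CH:5][C@H:1](C(=O)OC)[N:7]=[N:8]1`. Two bonds have to be made, C1-C5 and N8-C3. Nothing is drawn as broken outright, but C1-N7 drops to a single bond, and C5-C3 goes from a triple to a double bond. C1 carries the ester group and one hydrogen, C5 is the terminal alkyne carbon with its hydrogen, and C3 carries the butyl chain. So the diazo carbon C1 ends up bonded to C5, the terminal nitrogen N8 ends up bonded to C3, and a five-membered ring closes through C1, C5, C3, N8 and N7.

The step drawn here, read from left to right, is a 1,3-dipolar cycloaddition of a diazo compound to an alkyne.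

The saddle point and the minima on both sides are optimised at B3LYP-D3(BJ)/def2-SVP. At the saddle point the reacting atoms form a ring of five atoms, and the ester carbonyl group is s-trans to the C1-N7 bond. Every other level we look at is a single point on those geometries. Two questions stand open on the board. How high is this barrier? And how far does the number differ from level to level while the geometries stay put?

Energies are given in electronic energy at B3LYP-D3(BJ)/def2-SVP in the gas phase and a barrier is counted from the separated molecules, unless something else is named. The calculation gives a barrier of 15.7 kcal/mol in electronic energy above the separated molecules at B3LYP-D3(BJ)/def2-SVP in the gas phase. For the whole step, from the two reactants to the ring, we write down a reaction energy that comes to -46.1 kcal/mol in electronic energy between the separate, relaxed molecules of the two sides at B3LYP-D3(BJ)/def2-SVP in the gas phase.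

Now we keep the basis set and take the next name, B3LYP/def2-SVP. What stands on the board for this saddle point now is a barrier of 21.9 kcal/mol in electronic energy above the separated molecules at B3LYP/def2-SVP//B3LYP-D3(BJ)/def2-SVP in the gas phase. From B3LYP-D3(BJ)/def2-SVP to B3LYP/def2-SVP//B3LYP-D3(BJ)/def2-SVP the barrier, counted from the separated molecules, rises by 6.2 kcal/mol; both barriers are in electronic energy in the gas phase. The other end of the step sits at a reaction energy that comes to -38.5 kcal/mol in electronic energy between the separate, relaxed molecules of the two sides at B3LYP/def2-SVP//B3LYP-D3(BJ)/def2-SVP in the gas phase.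

Next we turn to PBE0-D3(BJ)/def2-TZVP. Its single point yields a barrier of 16.9 kcal/mol in electronic energy above the separated molecules at PBE0-D3(BJ)/def2-TZVP//B3LYP-D3(BJ)/def2-SVP in the gas phase. From B3LYP-D3(BJ)/def2-SVP to PBE0-D3(BJ)/def2-TZVP//B3LYP-D3(BJ)/def2-SVP the barrier, counted from the separated molecules, rises by 1.2 kcal/mol; both barriers are in electronic energy in the gas phase. For the step as a whole we note a reaction energy that comes to -49.5 kcal/mol in electronic energy between the separate, relaxed molecules of the two sides at PBE0-D3(BJ)/def2-TZVP//B3LYP-D3(BJ)/def2-SVP in the gas phase.

Then comes ωB97M-V/def2-TZVP. Here the computed path has a barrier of 19.5 kcal/mol in electronic energy above the separated molecules at ωB97M-V/def2-TZVP//B3LYP-D3(BJ)/def2-SVP in the gas phase. From B3LYP-D3(BJ)/def2-SVP to ωB97M-V/def2-TZVP//B3LYP-D3(BJ)/def2-SVP the barrier, counted from the separated molecules, rises by 3.8 kcal/mol; both barriers are in electronic energy in the gas phase. The step as a whole stands at a reaction energy that comes to -47.6 kcal/mol in electronic energy between the separate, relaxed molecules of the two sides at ωB97M-V/def2-TZVP//B3LYP-D3(BJ)/def2-SVP in the gas phase.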